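`C[C:9]#[N+:5][S-:6].C/[CH:1]=[N:2]/C`

You have two bonds to make here, C9-C1 and S6-N2, and none to break; look at the reaction as drawn: `C[C:9]#[N+:5][S-:6].C/[CH:1]=[N:2]/C>>C[C:9]1=[N:5][S:6][N:2](C)[C@H:1]1C`. The step drawn here, read from left to right, is a 1,3-dipolar cycloaddition of a nitrile sulfide to an imine. This way round is one of two ways in which these two partners could add; calculation alone does not settle which way such partners take in an experiment. Which molecules stand on the left? One is the nitrile sulfide, a chain of C9, N5 and S6, with a triple bond C9-N5, a formal positive charge on N5 and a formal negative charge on S6. The other is the imine, with a double bond C1-N2. What sits at the reacting atoms? C9 carries a methyl group, C1 a methyl group and a hydrogen, and N2 a methyl group, while S6 is bonded to N5 alone. And on the right? You have one molecule, a five-membered ring running C9, N5, S6, N2, C1, with no formal charges. C9-N5 is a double bond there, and C1-N2 drops to a single bond. C1 is a stereocentre in the product. One set of geometries, optimised at B3LYP-D3(BJ)/def2-SVP, serves both levels; the comparison is of electronic energies in the gas phase; a reaction energy is the difference between the separate, relaxed molecules of the two sides. The reaction energy of this step is -26.4 kcal/mol at B3LYP-D3(BJ)/def2-SVP, -24.7 kcal/mol at B3LYP-D3(BJ)/def2-TZVP; that is a shift of +1.7 kcal/mol. For this class (69 counted steps), the median shift is +5.1 kcal/mol and eight of ten fall between +3.6 kcal/mol and +6.6 kcal/mol; not among those counted, this step lies under that span. Given a further step of the class, the class's rule gives its reaction energy at B3LYP-D3(BJ)/def2-TZVP as the one at B3LYP-D3(BJ)/def2-SVP plus 5.1 kcal/mol, with a margin of 1.5 kcal/mol, as far as that span reaches from the median; such a margin covers the move from one level to the other and says nothing of the error left at the second. On this step: -26.4 kcal/mol plus 5.1 kcal/mol gives -21.3 kcal/mol; at B3LYP-D3(BJ)/def2-TZVP the calculation gives -24.7 kcal/mol, a gap of 3.4 kcal/mol, outside the margin. B3LYP-D3(BJ)/def2-TZVP puts this step's reaction energy too high: on the same geometries ωB97M-V/def2-TZVP gives -35.1 kcal/mol.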